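`C[C:7]1=[CH:8][CH:4]1[N:2](O)O`

Notes to self on the shift of the nitrogen group around the ring. Bonds to keep in view: N2-C7 forms and C4-N2 breaks. Alongside that, C7-C8 drops to a single bond and C4-C8 rises to a double bond. Written out with labels, the step is `C[C:7]1=[CH:8][CH:4]1[N:2](O)O>>C[C:7]1([N:2](O)O)[CH:8]=[CH:4]1`.

Reading the structures. The reactant `C[C:7]1=[CH:8][CH:4]1[N:2](O)O` is a three-membered carbon ring made of C4, C7 and C8. C7 carries the methyl group and is double-bonded to C8. C4 is the saturated ring carbon, and it holds N2, which in turn bears two hydroxy groups. In the product `C[C:7]1([N:2](O)O)[CH:8]=[CH:4]1` the nitrogen group stands on C7, next to the methyl group, so C7 is now the saturated ring carbon with four non-hydrogen neighbours, and the double bond lies between C8 and C4. The ring atoms stay the same three carbons throughout; nothing is added and nothing leaves. N2 simply changes its ring carbon, and the double bond moves to the other side of C8.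

Questions I want answered when I come back to this. How high is the saddle point for moving N2 across? How does that number read when the same saddle point and the same two minima are evaluated at the other levels? What does the dispersion term contribute by itself?

Convention before any energy: the level is B3LYP-D3(BJ)/def2-SVP in the gas phase and the energies are given in electronic energy, unless something else is named; a barrier is counted from the minimum at the reactant end of the path. The saddle point and the minima on both sides were optimised at that level; every other level is a single point on those structures.

Barriers. For the migration of N2, the barrier in electronic energy above the minimum at the reactant end of the path in the gas phase, always with the saddle point and the minima on both sides as optimised at B3LYP-D3(BJ)/def2-SVP, comes to 59.1 kcal/mol at B3LYP-D3(BJ)/def2-SVP, 59.6 kcal/mol at B3LYP/def2-SVP, 64.3 kcal/mol at M06-2X/def2-TZVP and 63.3 kcal/mol at ωB97M-V/def2-TZVP.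

Reaction energies, kept apart from the barriers. Going from reactant to product, the geometry's own level has a reaction energy in electronic energy between the minima at the two ends of the path at B3LYP-D3(BJ)/def2-SVP in the gas phase that comes to 5.2 kcal/mol. With the dispersion term left off, the calculation finds a reaction energy in electronic energy between the minima at the two ends of the path at B3LYP/def2-SVP//B3LYP-D3(BJ)/def2-SVP in the gas phase that comes to 6.3 kcal/mol. Next in the list stands a reaction energy in electronic energy between the minima at the two ends of the path at M06-2X/def2-TZVP//B3LYP-D3(BJ)/def2-SVP in the gas phase that comes to 5.0 kcal/mol. The remaining single point yields a reaction energy in electronic energy between the minima at the two ends of the path at ωB97M-V/def2-TZVP//B3LYP-D3(BJ)/def2-SVP in the gas phase that comes to 4.8 kcal/mol.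

Now the shifts against the geometry's own level, same order of levels. As for the dispersion term, at B3LYP-D3(BJ)/def2-SVP, in electronic energy, the D3(BJ) dispersion term moves the barrier, counted from the minimum at the reactant end of the path, by 0.5 kcal/mol, which counts as about the same. Then, in electronic energy in the gas phase, the change from B3LYP-D3(BJ)/def2-SVP to M06-2X/def2-TZVP//B3LYP-D3(BJ)/def2-SVP raises the barrier, counted from the minimum at the reactant end of the path, by 5.2 kcal/mol. Finally, in electronic energy in the gas phase, the change from B3LYP-D3(BJ)/def2-SVP to ωB97M-V/def2-TZVP//B3LYP-D3(BJ)/def2-SVP raises the barrier, counted from the minimum at the reactant end of the path, by 4.2 kcal/mol.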